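The bonds to be made and broken carry their atom labels in the reaction `N[C:9](O)=[O:2].C=[C:3]=[C:4](C)C>>C=[C:3]1[C:9](N)(O)[O:2][C:4]1(C)C`. In this step, as in every member of its class, a carbon-carbon bond forms, a carbon-oxygen bond forms, a carbon-carbon double bond becomes a single bond and a carbon-oxygen double bond becomes a single bond; the members are steps that start from two molecules, all from a public data set and recomputed here. For the class it counts which bonds change and which of them share an atom, nothing else in the molecules; no member has more than 10 non-hydrogen atoms. Carbamic acid, `N[C:9](=[O:2])O`, has its carbon C9 doubly bonded to the oxygen O2 and bearing an amino group and a hydroxyl group. The allene `C=[C:3]=[C:4](C)C` is a chain of three carbons joined by two double bonds: a methylene end, the central carbon C3, and C4, which carries two methyl groups. Of these two double bonds, the one between C3 and C4 is the one that reacts, and it reacts with the carbonyl group of the acid. The central carbon C3 attaches to the carbonyl carbon C9, so C3-C9 forms, while C4 attaches to the carbonyl oxygen, so C4-O2 forms. C4-C3 drops to a single bond, and C9-O2 drops to a single bond. The product `C=[C:3]1[C:4](C)(C)[O:2][C:9]1(N)O` is a four-membered ring of C3, C9, O2 and C4, in which C9 bears the amino and hydroxyl groups, C3 bears the methylene group outside the ring, and C4 bears the two methyl groups. One level throughout, B3LYP-D3(BJ)/def2-SVP, gas phase, geometries and harmonic frequencies included; in this class two molecules meet at the saddle point; each barrier is taken from the separated molecules. To the electronic barrier is added the change in zero-point energy, the energy that a molecule's vibrations keep even at absolute zero. This step's barrier is 54.0 kcal/mol in electronic energy and 53.9 kcal/mol with zero-point energy: a correction of -0.1 kcal/mol. Among 181 steps of this class the correction runs from +0.1 kcal/mol to +2.0 kcal/mol in four cases of five, with +1.0 kcal/mol as its median; the step told here lies under that range. With 1.0 kcal/mol added, the electronic barrier met the barrier with zero-point energy within 1.0 kcal/mol in at least four of five counted steps; the same serves for a further step of the class. Here: 55.0 kcal/mol by the sum, 53.9 kcal/mol by the calculation: 1.1 kcal/mol apart, outside the margin.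

How often such an estimate holds was counted on some computed cases of the class; for further cases it may hold less often.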